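A: Start from the drawing, `C[C:5]12C[N:8]1[N:3]=[N:4]2`. C5 carries a methyl group and is bonded to a methylene carbon, to N8 and to N4. N8 is bonded to the same methylene carbon, to C5 and to N3. N3 and N4 are joined by a double bond.

B: And the product?

A: `C[C:5]1=[N:4][N:3]=[N:8]C1`. It is a single five-membered ring. One bond breaks, C5-N8. In the drawing, C5-N4 rises to a double bond, N3-N4 drops to a single bond, and N3-N8 rises to a double bond. Nothing leaves the molecule.

B: What would one expect from the drawings alone?

A: The forecaster reasoned that the bond to be broken should be weak. It thought that the electrons of this bond could flow directly into the neighbouring nitrogen-nitrogen and carbon-nitrogen double bonds. The forecaster argued that the methyl group would support C5 as it becomes trigonal, and that the lone pair on N8 would begin to conjugate as the bond lengthens. The forecaster concluded that the barrier should be moderate.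

B: And the place of the transition state?

A: The forecaster assumed that the product would be the much more stable species, so it expected a transition state reached early on the path. It also expected cleavage and the shifting of the double bonds to run in one continuous stage.

B: Then walk the path. Conventions, please.

A: Two of them. For what comes now, energies are given in electronic energy at B3LYP-D3(BJ)/def2-SVP in the gas phase, unless something else is named, and a barrier is counted from the minimum at the reactant end of the path. Also, by bond order is meant the Wiberg bond order in the IAO basis.

B: Where does C5-N8 stand near the reactant end?

A: 9% into the stretch of the path in which the bonds change, the electronic energy at B3LYP-D3(BJ)/def2-SVP in the gas phase stands at 8.7 kcal/mol above the minimum at the reactant end of the path; C5-N8 is 1.66 Å long (bond order 0.86).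

B: Look at the same bond further on, around the middle of the stretch.

A: 47% into that stretch the energy stands at 22.3 kcal/mol; C5-N8 is 1.87 Å long (bond order 0.69).

B: Where is the top?

A: The transition state lies at 73% of the stretch of the path in which the bonds change. For C5-N8 itself, C5-N8 reaches half of its change at 66% of that stretch.

B: How high is it?

A: The optimised saddle point corresponds to a barrier in electronic energy above the minimum at the reactant end of the path at B3LYP-D3(BJ)/def2-SVP in the gas phase that comes to 27.4 kcal/mol. A single-point energy on the same geometries yields a barrier in electronic energy above the minimum at the reactant end of the path at ωB97M-V/def2-TZVP//B3LYP-D3(BJ)/def2-SVP in the gas phase that comes to 30.3 kcal/mol.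

B: Now the forecast. The height to begin with.

A: The blind forecast of 20.0 kcal/mol for the barrier in electronic energy above the minimum at the reactant end of the path at B3LYP-D3(BJ)/def2-SVP in the gas phase was 7.4 kcal/mol too low.

B: What of the position of the saddle point?

A: There, the blind forecast that the transition state would be early does not hold: judged by how far the bond changes have come, the transition state is late.

B: That leaves the shape of the path.

A: On the course of the profile, the forecast that the path would run in one stage holds: the path has a single stage.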